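The question is which bonds change between the labelled atoms in `CO/[C:6](=[N:2]\C)[N-:9][N+:3]#[C:4]c1cccc(F)c1>>CO[c:6]1[n:2](C)[c:4](-c2cccc(F)c2)[n:3][n:9]1`, and what sits at those atoms. No bond has to be broken as drawn, and the one bond to be made is C4-N2. As drawn, from left to right, this step is a ring closure of an N-imidoyl nitrile imine to a 4H-1,2,4-triazole. The reactant is an open chain that runs N2, C6, N9, N3, C4, and the new bond joins its two ends. N2 carries a methyl group and is double-bonded to C6. C6 also carries a methoxy group through its oxygen and is single-bonded to N9. N9 bears a formal negative charge and N3 a formal positive charge, and N3 is triple-bonded to C4. C4 carries a phenyl ring with a fluorine meta to the point of attachment, and it bears no hydrogen. C4-N2 closes the chain to a five-membered ring. In the product written with localised bonds, C6-N2 drops to a single bond, N9-C6 rises to a double bond, and C4-N3 drops from a triple to a double bond. In the product N9 and N3 carry no formal charge and no substituent, and N2 is bonded to three carbons, C6, C4 and its methyl carbon. Every barrier is taken from the reactant at its lowest located minimum; the barriers told here are electronic energies, all at B3LYP-D3(BJ)/def2-SVP; a solvent model enters by single points alone, on the geometries optimised in the gas phase. From the gas phase to a conductor-like polarizable continuum model of toluene this step's barrier goes from 5.5 kcal/mol to 6.2 kcal/mol, and the shift is +0.7 kcal/mol. In the class as counted, 44 steps, the median shift of the barrier is +0.5 kcal/mol; eight of ten lie between +0.2 kcal/mol and +0.8 kcal/mol; this step, itself counted, lies within that span. With a further step of the class in view, to get the barrier in the conductor-like model of toluene, add 0.5 kcal/mol to the one in the gas phase; the margin on that is 0.3 kcal/mol, the span's greatest distance from the median; what the margin covers is the shift's spread among the counted steps, not a model's error; more than half of the median shift is margin here (0.3 kcal/mol of 0.5 kcal/mol): the direction carries to a further step, the size much less so. Taking this step as the case, 5.5 kcal/mol plus 0.5 kcal/mol is 6.0 kcal/mol; the barrier computed in the conductor-like model of toluene is 6.2 kcal/mol, so that 0.2 kcal/mol lies between the two, inside the margin; the barrier in the gas phase, left as it is, lies 0.7 kcal/mol from the value computed in the conductor-like model of toluene.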